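I start with what is drawn: `CO[C:5]([CH:4]=[CH2:7])=[CH2:8].C1CC1[C:9](C1CC1)=[S:2]>>CO[C:5]1=[CH:4][CH2:7][S:2][C:9](C2CC2)(C2CC2)[CH2:8]1`. The methoxy group sits on C5. C5 carries the methylene end C8. C5 is also bonded to C4, and C4 carries the other methylene end, C7. In the other molecule, C9 carries two cyclopropyl rings and a double bond to the sulfur S2. Those rings stay intact in the product. Now I match the ends. C8 bonds to C9. C7 bonds to S2. So two bonds form, C8-C9 and C7-S2, and a ring closes through C5, C4, C7, S2, C9 and C8. C5-C4 rises to a double bond. C8-C5 drops to a single bond. C4-C7 drops to a single bond. C9-S2 drops to a single bond.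

As drawn, from left to right, this step is a hetero-Diels-Alder reaction of a diene with a thiocarbonyl compound.

That leaves me with open questions. How high is the barrier? From where do I count it? How much does the number depend on the level of theory? Before any energy, I pin down my terms. The setting, unless another is named: electronic energy, ωB97M-V/def2-TZVP//B3LYP-D3(BJ)/def2-SVP, the gas phase, with a barrier measured from the separated molecules. For this saddle point, the calculation finds a barrier that comes to 15.5 kcal/mol above the separated molecules, in electronic energy at ωB97M-V/def2-TZVP//B3LYP-D3(BJ)/def2-SVP in the gas phase.

Now the zero. With two partners I have two possible starting points: the separated molecules or the complex they form. I take the complex next. That zero gives a barrier that comes to 18.5 kcal/mol above the complex of the two partners, in electronic energy at ωB97M-V/def2-TZVP//B3LYP-D3(BJ)/def2-SVP in the gas phase. What is the distance between the two zeros? Counted from the complex of the two partners the barrier in electronic energy at B3LYP-D3(BJ)/def2-SVP in the gas phase is 4.3 kcal/mol higher than counted from the separated molecules. The depth of the complex is no sharp number here: in a double-zeta basis close partners borrow each other's basis functions, and that lowers both the complex and the transition state by a few kcal/mol against the separated molecules.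

Next comes the level of theory, with the structures held fixed. On the geometries optimised at B3LYP-D3(BJ)/def2-SVP, the saddle point's and those of the minima on both sides, the barrier in electronic energy above the separated molecules in the gas phase comes to 8.7 kcal/mol at B3LYP-D3(BJ)/def2-SVP, 13.7 kcal/mol at M06-2X/6-311+G(d,p), 15.6 kcal/mol at M06-2X/def2-TZVP, 11.0 kcal/mol at PBE0-D3(BJ)/def2-TZVP and 15.5 kcal/mol at ωB97M-V/def2-TZVP. What does each move away from the geometry's own level amount to? I take them one at a time. From B3LYP-D3(BJ)/def2-SVP to M06-2X/6-311+G(d,p)//B3LYP-D3(BJ)/def2-SVP the barrier, counted from the separated molecules, rises by 5.0 kcal/mol; both barriers are in electronic energy in the gas phase. From B3LYP-D3(BJ)/def2-SVP to M06-2X/def2-TZVP//B3LYP-D3(BJ)/def2-SVP the barrier, counted from the separated molecules, rises by 6.9 kcal/mol; both barriers are in electronic energy in the gas phase. From B3LYP-D3(BJ)/def2-SVP to PBE0-D3(BJ)/def2-TZVP//B3LYP-D3(BJ)/def2-SVP the barrier, counted from the separated molecules, rises by 2.3 kcal/mol; both barriers are in electronic energy in the gas phase.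

Where does the step lead? The step has a reaction energy of -23.5 kcal/mol between the minima at the two ends of the path, in electronic energy at ωB97M-V/def2-TZVP//B3LYP-D3(BJ)/def2-SVP in the gas phase. The same step shows a reaction energy of -19.5 kcal/mol between the minima at the two ends of the path, in electronic energy at B3LYP-D3(BJ)/def2-SVP in the gas phase.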